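What sits on the reacting atoms of `C[N:9]=[N+:5]=[N-:3].C1C[CH:1]=[C:2](C2OCCO2)C1>>C[N:9]1[N:5]=[N:3][C@@H:1]2CCC[C@:2]12C1OCCO1`? N9 carries the methyl group of the azide, and N3 is its bare terminal nitrogen. C1 and C2 are the two doubly bonded carbons of a five-membered ring. C1 bears a hydrogen, and C2 bears the cyclic acetal group. As drawn, from left to right, this step is a 1,3-dipolar cycloaddition of an azide to an alkene. The two bonds that form are N9-C2 and N3-C1, and C2 becomes a quaternary centre.

What should such a pairing cost? The forecaster reasoned that N9 on C2 would be the more demanding of the two orientations. One would expect little electronic help from the acetal oxygens through the saturated carbon. One would also expect a moderate frontier-orbital gap from an azide with no activating substituent. The forecaster therefore expected a barrier somewhat above that of an azide and an unencumbered alkene. For the far end of the path, the forecaster reasoned that trading two pi bonds for two sigma bonds should pay well. The forecaster thought that the new quaternary centre and the lost delocalization of the dipole would pay some of that back. The forecaster concluded that the energy should go clearly downhill, though not dramatically.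

Any height needs a convention first. The level is ωB97M-V/def2-TZVP//B3LYP-D3(BJ)/def2-SVP in the gas phase, the energies are given in electronic energy and a barrier is counted from the separated molecules, unless something else is named. The calculation finds a barrier that comes to 17.3 kcal/mol above the separated molecules, in electronic energy at ωB97M-V/def2-TZVP//B3LYP-D3(BJ)/def2-SVP in the gas phase. The blind forecast of 26.0 kcal/mol for the barrier in electronic energy above the separated molecules at ωB97M-V/def2-TZVP//B3LYP-D3(BJ)/def2-SVP in the gas phase lies 8.7 kcal/mol over the calculated value.

What if the count starts elsewhere? The two partners also form a complex, a zero of its own. Starting there, the saddle point stands at a barrier that comes to 22.7 kcal/mol above the complex of the two partners, in electronic energy at ωB97M-V/def2-TZVP//B3LYP-D3(BJ)/def2-SVP in the gas phase. How far apart do the two zeros lie? Counted from the complex of the two partners the barrier in electronic energy at B3LYP-D3(BJ)/def2-SVP in the gas phase is 8.0 kcal/mol higher than counted from the separated molecules. One caution: in a basis of this size each partner borrows the other's basis functions once the two are close, which lowers the complex and the transition state by a few kcal/mol against the separated molecules (basis-set superposition).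

What does another method say on the same structures? On the geometries optimised at B3LYP-D3(BJ)/def2-SVP, the saddle point's and those of the minima on both sides, the barrier in electronic energy above the separated molecules in the gas phase comes to 10.7 kcal/mol at B3LYP-D3(BJ)/def2-SVP, 10.3 kcal/mol at B3LYP-D3(BJ)/6-31G(d), 14.4 kcal/mol at M06-2X/6-31G(d), 19.9 kcal/mol at M06-2X/def2-TZVP and 17.3 kcal/mol at ωB97M-V/def2-TZVP. Keeping the functional, set against B3LYP-D3(BJ)/def2-SVP, B3LYP-D3(BJ)/6-31G(d)//B3LYP-D3(BJ)/def2-SVP moves the barrier, counted from the separated molecules, by 0.4 kcal/mol: the two values count as about the same; both barriers are in electronic energy in the gas phase. Changing the functional, set against B3LYP-D3(BJ)/def2-SVP, M06-2X/6-31G(d)//B3LYP-D3(BJ)/def2-SVP raises the barrier, counted from the separated molecules, by 3.7 kcal/mol; both barriers are in electronic energy in the gas phase. Changing the basis set as well, set against B3LYP-D3(BJ)/def2-SVP, M06-2X/def2-TZVP//B3LYP-D3(BJ)/def2-SVP raises the barrier, counted from the separated molecules, by 9.2 kcal/mol; both barriers are in electronic energy in the gas phase.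

And the surrounding medium? At B3LYP-D3(BJ)/def2-SVP, in electronic energy, a conductor-like polarizable continuum model of toluene in place of the gas phase moves the barrier, counted from the separated molecules, by 1.0 kcal/mol: the two values count as about the same. With the other model of that medium, at B3LYP-D3(BJ)/def2-SVP, in electronic energy, the SMD (solvation model based on density) continuum model of toluene in place of the gas phase moves the barrier, counted from the separated molecules, by 0.0 kcal/mol: the two values count as about the same. Turning to a second medium, at B3LYP-D3(BJ)/def2-SVP, in electronic energy, a conductor-like polarizable continuum model of acetonitrile in place of the gas phase raises the barrier, counted from the separated molecules, by 1.6 kcal/mol. With its other model, at B3LYP-D3(BJ)/def2-SVP, in electronic energy, the SMD (solvation model based on density) continuum model of acetonitrile in place of the gas phase moves the barrier, counted from the separated molecules, by 0.6 kcal/mol: the two values count as about the same.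

Where does the step lead? The path ends at a reaction energy that comes to -30.7 kcal/mol between the minima at the two ends of the path, in electronic energy at ωB97M-V/def2-TZVP//B3LYP-D3(BJ)/def2-SVP in the gas phase. The geometry's own method has a reaction energy that comes to -25.9 kcal/mol between the minima at the two ends of the path, in electronic energy at B3LYP-D3(BJ)/def2-SVP in the gas phase. The step also shows a reaction energy that comes to -37.3 kcal/mol between the separate, relaxed molecules of the two sides, in electronic energy at ωB97M-V/def2-TZVP//B3LYP-D3(BJ)/def2-SVP in the gas phase. The blind forecast of -20.0 kcal/mol for the reaction energy in electronic energy between the separate, relaxed molecules of the two sides at ωB97M-V/def2-TZVP//B3LYP-D3(BJ)/def2-SVP in the gas phase lies 17.3 kcal/mol over the calculated value.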